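`C/[CH:3]=[C:4](\C)N[NH:8][CH:6]=O`

Four atoms carry this step: C3, C4, N8 and C6. At the saddle point they make a ring of four atoms. Let me read the whole change off the drawing: `C/[CH:3]=[C:4](\C)N[NH:8][CH:6]=O>>C[CH:3]([CH:6]=O)[C:4]1(C)N[NH:8]1`.

I start with `C/[CH:3]=[C:4](\C)N[NH:8][CH:6]=O`. C3 and C4 share the double bond. C4 holds a methyl group and the nitrogen of a hydrazine unit. That nitrogen is bonded to N8, and N8 holds the formyl carbon C6.

Now the product, `C[CH:3]([CH:6]=O)[C:4]1(C)N[NH:8]1`. The formyl group has moved. N8-C6 breaks. C6-C3 forms. N8-C4 forms as well, and C4-C3 drops to a single bond. C4, N8 and the other nitrogen now make a three-membered ring in the drawn product. So the formyl group leaves nitrogen for carbon, and the freed nitrogen closes onto the neighbouring carbon.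

That settles the bonds. The structures of the saddle point and of the minima on both sides were optimised at B3LYP-D3(BJ)/def2-SVP. The other levels are single points on those structures.

What is open? How high is the barrier? How does the number differ when the level changes? What is the share of the dispersion term?

I need a convention before any energy: energies are given in electronic energy at B3LYP-D3(BJ)/def2-SVP in the gas phase, unless something else is named, and a barrier is counted from the minimum at the reactant end of the path.

I take the shifts one at a time, beginning with the dispersion term. Here, at B3LYP-D3(BJ)/def2-SVP, in electronic energy, the D3(BJ) dispersion term lowers the barrier, counted from the minimum at the reactant end of the path, by 1.1 kcal/mol.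

Next a different level with a triple-zeta basis set. In the calculation, set against B3LYP-D3(BJ)/def2-SVP, M06-2X/def2-TZVP//B3LYP-D3(BJ)/def2-SVP lowers the barrier, counted from the minimum at the reactant end of the path, by 2.4 kcal/mol, both in electronic energy in the gas phase.

Then the third one. For it, set against B3LYP-D3(BJ)/def2-SVP, ωB97M-V/def2-TZVP//B3LYP-D3(BJ)/def2-SVP lowers the barrier, counted from the minimum at the reactant end of the path, by 3.8 kcal/mol, both in electronic energy in the gas phase.

Now the barriers themselves, in the same order. The geometry's own level yields a 70.8 kcal/mol barrier in electronic energy above the minimum at the reactant end of the path at B3LYP-D3(BJ)/def2-SVP in the gas phase. With the dispersion term left out, the single points come to a 71.9 kcal/mol barrier in electronic energy above the minimum at the reactant end of the path at B3LYP/def2-SVP//B3LYP-D3(BJ)/def2-SVP in the gas phase. The next single points show a 68.4 kcal/mol barrier in electronic energy above the minimum at the reactant end of the path at M06-2X/def2-TZVP//B3LYP-D3(BJ)/def2-SVP in the gas phase. The remaining level has a 67.0 kcal/mol barrier in electronic energy above the minimum at the reactant end of the path at ωB97M-V/def2-TZVP//B3LYP-D3(BJ)/def2-SVP in the gas phase.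

One question remains. Where does the product lie against the reactant? I go through the levels in the same order again. For the geometry's own level I note a 23.6 kcal/mol reaction energy in electronic energy between the minima at the two ends of the path at B3LYP-D3(BJ)/def2-SVP in the gas phase. Leaving out the dispersion term, I get a 25.1 kcal/mol reaction energy in electronic energy between the minima at the two ends of the path at B3LYP/def2-SVP//B3LYP-D3(BJ)/def2-SVP in the gas phase. Computed next is a 16.5 kcal/mol reaction energy in electronic energy between the minima at the two ends of the path at M06-2X/def2-TZVP//B3LYP-D3(BJ)/def2-SVP in the gas phase. The list closes with a 16.4 kcal/mol reaction energy in electronic energy between the minima at the two ends of the path at ωB97M-V/def2-TZVP//B3LYP-D3(BJ)/def2-SVP in the gas phase.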